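Note to self, one step to keep straight: `C/[CH:9]=[CH:1]\OC(F)(F)F.CC(C)[C:10](=[O:4])[O:3][OH:7]>>C[C@@H:9]1[C@H:1](OC(F)(F)F)[O:7]1.CC(C)[C:10]([OH:4])=[O:3]`.

On seeing these structures the forecaster thought that the oxygen on C1 could give a lone pair to the double bond and that this should make the alkene a better nucleophile. The step drawn here, read from left to right, is an epoxidation of an alkene by a peracid (the Prilezhaev reaction). Partner A is `C/[CH:9]=[CH:1]\OC(F)(F)F`, which bears C1 and C9, and partner B is `CC(C)[C:10](=[O:4])[O:3][OH:7]`, which bears O3, O4, H7, O7 and C10. As drawn, C9 carries the methyl group and C1 carries an oxygen with a trifluoromethyl group on it. O7 ends up bonded to both C1 and C9, O7-O3 and O7-H7 break, and H7-O4 forms. The two products are `C[C@H]1O[C@H]1OC(F)(F)F` and `CC(C)C(=O)O`.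

The forecaster reasoned that the trifluoromethyl group should pull electron density hard and leave the donation much weaker than in an ordinary alkyl enol ether. The methyl group on C9 was thought to add a little electron density. On balance the forecaster expected a barrier somewhat below that of a plain alkene with the same peracid. The forecaster argued that the lone pair on the ether oxygen should stabilise positive charge building at C1. O7 should therefore bond more closely to C9 and lag at C1. The C9-O7 distance was thought to be the shorter of the two forming bonds. The forecaster pictured O7-O3 stretched well beyond its equilibrium value but still unbroken. It reasoned that a strongly exothermic step with a fairly low barrier should have a transition state resembling the reactants. The forming carbon-oxygen bonds should still be long at that point, and the hydrogen transfer should have scarcely begun. The forecaster concluded that the transition state would be early.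

Now the calculation. The path runs in one stage, and the saddle point has a single imaginary frequency of 422i cm-1. The carbon with the methyl group is the place to begin: the optimised structure has a C9-O7 distance of 2.02 Å at the transition state. The forecast of 2.02 Å for C9-O7 came out exactly right, which counts as a hit. C9-O7 at the transition state, 2.02 Å, is shorter than C1-O7, 2.10 Å. On the peroxide side, the path opens with an O7-O3 distance of 1.43 Å at the reactant end of the path and then has an O7-O3 distance of 1.86 Å at the transition state. The forecast of 1.86 Å for O7-O3 came out exactly right, which counts as a hit. For the hydrogen, O7-H7 at the transition state, 1.02 Å, is shorter than H7-O4, 1.59 Å. As for the motion across the saddle point, C9-O7 makes up 35% of the stretching of the several forming and breaking bonds in the imaginary mode and O7-O3 makes up 33% of the stretching of the several forming and breaking bonds in the imaginary mode, while O7-H7 makes up 1% of the stretching of the several forming and breaking bonds in the imaginary mode.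

Energies next. Energies are given in electronic energy at ωB97M-V/def2-TZVP//B3LYP-D3(BJ)/def2-SVP in the gas phase and a barrier is counted from the complex of the two partners, unless something else is named. The whole step comes to a -57.8 kcal/mol reaction energy in electronic energy between the minima at the two ends of the path at ωB97M-V/def2-TZVP//B3LYP-D3(BJ)/def2-SVP in the gas phase. On the cost of getting the partners into shape, the electronic distortion energy of partner A at B3LYP-D3(BJ)/def2-SVP in the gas phase, 2.1 kcal/mol, is smaller than that of partner B, 28.3 kcal/mol. Set against that stands an electronic interaction energy of -17.6 kcal/mol between the two distorted partners at the transition state at B3LYP-D3(BJ)/def2-SVP in the gas phase. On the orbitals, the gap from the HOMO of partner A to the LUMO of partner B at B3LYP-D3(BJ)/def2-SVP, 6.7 eV, is smaller than the gap from the HOMO of partner B to the LUMO of partner A at B3LYP-D3(BJ)/def2-SVP, 7.9 eV. Now the height of the step. On the geometries optimised at B3LYP-D3(BJ)/def2-SVP, the saddle point's and those of the minima on both sides, the barrier in electronic energy above the complex of the two partners in the gas phase comes to 21.0 kcal/mol at B3LYP-D3(BJ)/def2-SVP, 18.8 kcal/mol at B3LYP-D3(BJ)/def2-TZVP, 21.6 kcal/mol at PBE0-D3(BJ)/def2-TZVP, 29.7 kcal/mol at ωB97X-D/def2-SVP and 29.5 kcal/mol at ωB97M-V/def2-TZVP. The blind forecast of 14.0 kcal/mol for the barrier in electronic energy above the complex of the two partners at ωB97M-V/def2-TZVP//B3LYP-D3(BJ)/def2-SVP in the gas phase came out 15.5 kcal/mol too low.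

Last question for these notes: the bonds themselves at the saddle point. Charges are IAO charges and bond orders are Wiberg bond orders in the IAO basis, at B3LYP-D3(BJ)/def2-SVP. Among the two bonds to the alkene carbons, the bond order of C9-O7 at the transition state, 0.33, is larger than that of C1-O7, 0.27. On the peracid side, the bond order of O7-O3 at the transition state, 0.49, is smaller than that of O7-H7, 0.69. O3 stays on C10 in the product, and for that oxygen the path runs from a charge of -0.15 e on O3 at the reactant end of the path to a charge of -0.35 e on O3 at the transition state. How far has each bond come? For the alkene carbons, C9-O7 stands at 37% of its change in bond order and C1-O7 stands at 29% of its change in bond order. O7-O3 stands at 49% of its change in bond order. For the hydrogen, H7-O4 stands at 17% of its change in bond order and O7-H7 stands at 13% of its change in bond order. Along the path H7-O4 and O7-H7 change together. On average the several forming and breaking bonds stand at 29% of their change in bond order at the transition state. The blind forecast that the transition state would be early holds: the transition state is early.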